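`C[C:6](=O)[O:3]/[C:4](C)=[CH:2]\[C:8](c1ncco1)=[O:7]`

Let us start with what is drawn. The acetyl carbon C6 is bonded to O3, and O3 is bonded to C4, which also bears a methyl group. C4 is double-bonded to C2, which carries one hydrogen. C2 is joined to C8, and C8 bears the carbonyl oxygen O7 and an oxazole ring. We write the whole change as `C[C:6](=O)[O:3]/[C:4](C)=[CH:2]\[C:8](c1ncco1)=[O:7]>>C[C:6](=O)[O:7]/[C:8](c1ncco1)=[CH:2]\[C:4](C)=[O:3]`.

The step drawn here, read from left to right, is a 1,5-shift of an acyl group between the two oxygens of an enol ester of a 1,3-dicarbonyl compound.

Reading across the arrow, O7-C6 forms and O3-C6 breaks. C8-C2 rises to a double bond, and so does C4-O3, while O7-C8 and C2-C4 each drop to a single bond.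

From the structures alone, what should this cost? The forecaster pictured one concerted step, with C6 roughly tetrahedral and bonded to both oxygens. It reasoned that the price would lie in the partial loss of carbonyl character at C6 and of conjugation in the enone. It expected no assistance from solvent or base. For the two ends of the step, the forecaster reasoned that the ring should gain a little more from conjugation with a carbonyl than with an enol ester alkene. It thought the methyl group on C4 would stabilise the reactant's enol double bond. It expected the product to lie slightly uphill.

Now we want a number for the climb. Barriers are counted from the reactant at its lowest located minimum; unless something else is named they are given in electronic energy, in the gas phase, at ωB97M-V/def2-TZVP//B3LYP-D3(BJ)/def2-SVP. The calculation arrives at a barrier in electronic energy above the reactant at its lowest located minimum at ωB97M-V/def2-TZVP//B3LYP-D3(BJ)/def2-SVP in the gas phase that comes to 15.6 kcal/mol.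

The blind forecast of 30.0 kcal/mol for the barrier in electronic energy above the reactant at its lowest located minimum at ωB97M-V/def2-TZVP//B3LYP-D3(BJ)/def2-SVP in the gas phase came out 14.4 kcal/mol too high.

Let us hold the geometries and change the method. On the geometries optimised at B3LYP-D3(BJ)/def2-SVP, the saddle point's and those of the minima on both sides, the barrier in electronic energy above the reactant at its lowest located minimum in the gas phase comes to 13.5 kcal/mol at B3LYP-D3(BJ)/def2-SVP, 13.1 kcal/mol at B3LYP-D3(BJ)/6-31G(d), 17.4 kcal/mol at M06-2X/6-311+G(d,p), 16.3 kcal/mol at ωB97X-D/def2-TZVP and 15.6 kcal/mol at ωB97M-V/def2-TZVP. We can take the shifts one at a time. To begin, set against B3LYP-D3(BJ)/def2-SVP, B3LYP-D3(BJ)/6-31G(d)//B3LYP-D3(BJ)/def2-SVP moves the barrier, counted from the reactant at its lowest located minimum, by 0.4 kcal/mol, which counts as about the same, both in electronic energy in the gas phase. Next, set against B3LYP-D3(BJ)/def2-SVP, M06-2X/6-311+G(d,p)//B3LYP-D3(BJ)/def2-SVP raises the barrier, counted from the reactant at its lowest located minimum, by 4.0 kcal/mol, both in electronic energy in the gas phase. And then, set against B3LYP-D3(BJ)/def2-SVP, ωB97X-D/def2-TZVP//B3LYP-D3(BJ)/def2-SVP raises the barrier, counted from the reactant at its lowest located minimum, by 2.8 kcal/mol, both in electronic energy in the gas phase.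

The medium comes last on our board. Going from the gas phase to a conductor-like polarizable continuum model of acetonitrile at B3LYP-D3(BJ)/def2-SVP, in electronic energy, moves the barrier, counted from the reactant at its lowest located minimum, by 0.5 kcal/mol, which counts as about the same. Alongside that, going from the gas phase to the SMD (solvation model based on density) continuum model of acetonitrile at B3LYP-D3(BJ)/def2-SVP, in electronic energy, moves the barrier, counted from the reactant at its lowest located minimum, by 0.0 kcal/mol, which counts as about the same. We turn to the other solvent. Going from the gas phase to a conductor-like polarizable continuum model of toluene at B3LYP-D3(BJ)/def2-SVP, in electronic energy, moves the barrier, counted from the reactant at its lowest located minimum, by 0.2 kcal/mol, which counts as about the same. Alongside that too, going from the gas phase to the SMD (solvation model based on density) continuum model of toluene at B3LYP-D3(BJ)/def2-SVP, in electronic energy, moves the barrier, counted from the reactant at its lowest located minimum, by 0.2 kcal/mol, which counts as about the same.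

Where does the step lead? The step ends with a reaction energy in electronic energy between the minima at the two ends of the path at ωB97M-V/def2-TZVP//B3LYP-D3(BJ)/def2-SVP in the gas phase that comes to 0.8 kcal/mol. Beside it stands a reaction energy in electronic energy between the minima at the two ends of the path at B3LYP-D3(BJ)/def2-SVP in the gas phase that comes to 0.6 kcal/mol. We also write down a reaction energy in electronic energy between the separate, relaxed molecules of the two sides at ωB97M-V/def2-TZVP//B3LYP-D3(BJ)/def2-SVP in the gas phase that comes to 0.8 kcal/mol.

The blind forecast of 2.0 kcal/mol for the reaction energy in electronic energy between the separate, relaxed molecules of the two sides at ωB97M-V/def2-TZVP//B3LYP-D3(BJ)/def2-SVP in the gas phase came out 1.2 kcal/mol too high, which counts as a hit.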